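I start with what is drawn. The two partners are `COC(=O)C[N+:9](=[CH2:5])[O-:8]` and `Clc1ccc([C:6]#[CH:1])cc1`. In the nitrone, C5 is a bare methylene end, double-bonded to N9. N9 also carries O8 and a short chain that ends in the ester group. So the two ends of the dipole are C5 and O8, with N9 between them. In the alkyne, C1 is the terminal carbon and keeps its hydrogen. C6 is the internal carbon and bears the chlorophenyl ring.

Each end of the dipole must find one alkyne carbon. That makes a fork, and there are only two ways to pair them. One way is `COC(=O)C[N+:9](=[CH2:5])[O-:8].Clc1ccc([C:6]#[CH:1])cc1>>COC(=O)C[N:9]1[CH2:5][C:6](c2ccc(Cl)cc2)=[CH:1][O:8]1`. There C5-C6 forms and O8-C1 forms, and the aryl-bearing carbon ends up beside C5. I call this the substituted carbon at carbon path. The other way is `COC(=O)C[N+:9](=[CH2:5])[O-:8].Clc1ccc([C:6]#[CH:1])cc1>>COC(=O)C[N:9]1[CH2:5][CH:1]=[C:6](c2ccc(Cl)cc2)[O:8]1`. There C5-C1 forms and O8-C6 forms, and the aryl-bearing carbon ends up beside O8. I call this the substituted carbon at oxygen path. Two bonds form on each path. C5-N9 drops to a single bond on each, and C1-C6 drops from a triple to a double bond. Either product is a five-membered ring with N9 and O8 as neighbours.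

What would one guess from the drawings alone? The forecaster reasoned that the ester chain would be remote from both forming bonds. It reasoned that everything would come down to which alkyne carbon suits which end of the dipole. The forecaster mistook C5 for the nucleophilic end of an electron-rich partner, though in a nitrone that end is the oxygen. The forecaster reasoned that the aryl ring would polarize the triple bond and that C1 would be the electrophilic site. On those premises, the forecaster judged that the better orbital match would pair C5 with C1 and O8 with C6. The aryl group should also sit better beside the small oxygen, in its view. The forecaster expected that the substituted carbon at oxygen path would have the lower barrier, and that a clear gap would separate the two paths.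

Energies are given in electronic energy at ωB97M-V/def2-TZVP//B3LYP-D3(BJ)/def2-SVP in the gas phase and a barrier is counted from the separated molecules, unless something else is named. The blind forecast that the substituted carbon at oxygen path would have the lower barrier holds: the barrier in electronic energy above the separated molecules at ωB97M-V/def2-TZVP//B3LYP-D3(BJ)/def2-SVP in the gas phase on the substituted carbon at oxygen path, 9.3 kcal/mol, is lower than that on the substituted carbon at carbon path, 10.9 kcal/mol. As to the size of the separation, the blind forecast of 2.5 kcal/mol for the gap by which the substituted carbon at oxygen path would lie below the other, both barriers taken in electronic energy above the separated molecules at ωB97M-V/def2-TZVP//B3LYP-D3(BJ)/def2-SVP in the gas phase, came out 0.9 kcal/mol too large, which counts as a hit.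

I commit to the energy ordering now. The substituted carbon at oxygen path is favoured over the substituted carbon at carbon path, of the paths computed, and the barrier in electronic energy above the separated molecules at ωB97M-V/def2-TZVP//B3LYP-D3(BJ)/def2-SVP in the gas phase of the substituted carbon at carbon path lies 1.6 kcal/mol above that of the substituted carbon at oxygen path.

Next I go to the saddle points. On each path the reacting atoms form a ring of five atoms. I fix one definition before I read any bond: by bond order is meant the Wiberg bond order in the IAO basis, by charge the IAO charge, at B3LYP-D3(BJ)/def2-SVP. Where do the two saddle points stand on their paths? The transition state is early in both paths. What do they share? The two paths are about the same in the mean share of their change in bond order that the two forming bonds have made and the charge on C5, all at the transition state.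

I put that aside and turn to what differs. How evenly do the two new bonds come in? The synchronicity at the transition state of the substituted carbon at carbon path, 0.99, is larger than that at the transition state of the substituted carbon at oxygen path, 0.81. I can go bond by bond for one path: at the transition state of the substituted carbon at carbon path, O8-C1 and C5-C6 are about equally far along.

Now the charges, starting with the oxygen end of the dipole. The charge on O8 at the transition state of the substituted carbon at carbon path, -0.41 e, is more positive than that at the transition state of the substituted carbon at oxygen path, -0.45 e. Then the two alkyne carbons. The substituted carbon at oxygen path shows C1 with a charge of -0.25 e at the transition state of the substituted carbon at oxygen path and C6 with a charge of 0.00 e. The substituted carbon at carbon path shows C1 with a charge of -0.14 e at the transition state of the substituted carbon at carbon path and C6 with a charge of -0.10 e.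

What about the two rings at the end of the paths? The reaction energy in electronic energy between the separate, relaxed molecules of the two sides at ωB97M-V/def2-TZVP//B3LYP-D3(BJ)/def2-SVP in the gas phase on the substituted carbon at oxygen path, -55.9 kcal/mol, is lower than that on the substituted carbon at carbon path, -53.4 kcal/mol.

One check remains: how far does the gap hang on the method? The barrier in electronic energy above the separated molecules at B3LYP-D3(BJ)/def2-SVP in the gas phase on the substituted carbon at carbon path, 5.0 kcal/mol, is higher than that on the substituted carbon at oxygen path, 2.9 kcal/mol.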